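How high is the barrier when these two molecules close a ring, and what does the transition state look like?

Let us begin with what the forecaster could see, and what not. It had the structures, the bonds that change, the level, the medium and your question in front of it. Every number of the calculation stayed hidden from it. You can stand in the same place, so here is the reaction as drawn: `[CH2:3]=[CH:7][CH:6]=[O:8].CO[CH:2]=[CH2:9]>>CO[C@H:2]1[O:8][CH:6]=[CH:7][CH2:3][CH2:9]1`. As drawn, from left to right, this step is a hetero-Diels-Alder reaction of a heterodiene with an alkene. Partner A is `[CH2:3]=[CH:7][CH:6]=[O:8]`, which bears C3, C6, C7 and O8, and partner B is `[CH2:9]=[CH:2]OC`, which bears C2 and C9.

Read the drawing slowly with me. Partner A is a chain of four heavy atoms, C3, C7, C6 and O8, with a double bond at each end. Partner B carries a methoxy group on C2, and C9 is its methylene end. Two new bonds must form. C3-C9 joins carbon to carbon, and O8-C2 joins the carbonyl oxygen to the carbon that bears the methoxy group. Now compare the two sides of the arrow. C7-C6 rises to a double bond, and C3-C7 drops to a single bond. C6-O8 drops to a single bond as well, and so does C9-C2. The product ring holds six atoms: C2, O8, C6, C7, C3 and C9.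

Now follow the forecaster's thinking. The forecaster reasoned that the methoxy group would push electron density onto C9, and that C3 would be the most electrophilic end of the other molecule. The forecaster thought the two molecules would be strongly polarized toward each other. It expected C3-C9 to be short and well advanced at the saddle point, while it expected O8-C2 to be long and lagging. It reasoned that such a long oxygen-carbon distance would leave the ring far from closed, so it concluded that the transition state would be early. The forecaster assumed that bringing two molecules together would cost entropy on top of a moderate electronic barrier, and it guessed a free-energy barrier from those two parts.

Now we open the calculation and go from the geometry to the energy, one question at a time. The saddle point is a genuine one, with a single imaginary frequency of 461i cm-1. Look at the carbon-carbon contact there: the optimised structure has C3-C9 measuring 2.00 Å at the transition state. The forecast of 2.05 Å for C3-C9 was 0.05 Å too long, which counts as a hit. Turn to the carbon-oxygen contact, where the structure has O8-C2 measuring 2.41 Å. The forecast of 2.65 Å for O8-C2 was 0.24 Å too long. For scale, the finished ring has C3-C9 measuring 1.53 Å at the product end of the path and O8-C2 measuring 1.43 Å.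

Lengths are one measure of a bond on its way, and a second measure needs a definition. Here, by bond order is meant the Wiberg bond order in the IAO basis, by charge the IAO charge, at B3LYP-D3(BJ)/def2-SVP. The saddle point carries a bond order of 0.50 for C3-C9 at the transition state and a bond order of 0.17 for O8-C2. Inside partner A, the same structure has a bond order of 1.34 for C7-C6, a bond order of 1.39 for C3-C7 and a bond order of 1.56 for C6-O8. Inside partner B, it has a bond order of 1.41 for C9-C2. Put these on a common scale: C3-C9 has covered 50% of the way to its product bond order, and O8-C2 has covered 18% of the way to its product bond order. On average the two forming bonds stand at 34% of their change in bond order. The blind forecast that the transition state would be early holds: the saddle point is early.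

The charges can be read in the same way, one atom at a time, always with its starting value beside it. The calculation pairs a charge of -0.40 e on O8 at the reactant end of the path with a charge of -0.50 e on O8 at the transition state. At the other end of the new O8-C2 bond it pairs a charge of 0.08 e on C2 at the reactant end of the path with a charge of 0.17 e on C2 at the transition state.

That leaves the energy, which is where your question began. The setting, unless another is named: free energy (low modes after Grimme, 1 M), ωB97M-V/def2-TZVP//B3LYP-D3(BJ)/def2-SVP, the gas phase, with a barrier measured from the separated molecules. Both partners must change shape to reach the saddle point, and they then interact: the 17.2 kcal/mol of electronic energy to distort partner A, the 10.7 kcal/mol of electronic energy to distort partner B and the electronic interaction energy of -16.8 kcal/mol between them add up to the barrier of 11.1 kcal/mol in electronic energy above the separated molecules at B3LYP-D3(BJ)/def2-SVP in the gas phase. Across the whole step, the calculation arrives at a reaction energy that comes to -17.9 kcal/mol in free energy (low modes after Grimme, 1 M) between the separate, relaxed molecules of the two sides at ωB97M-V/def2-TZVP//B3LYP-D3(BJ)/def2-SVP in the gas phase. Back now to the height you asked about: the barrier in free energy (low modes after Grimme, 1 M) above the separated molecules in the gas phase, always with the saddle point and the minima on both sides as optimised at B3LYP-D3(BJ)/def2-SVP, comes to 23.7 kcal/mol at B3LYP-D3(BJ)/def2-SVP, 29.0 kcal/mol at M06-2X/6-311+G(d,p), 30.6 kcal/mol at M06-2X/def2-TZVP, 22.0 kcal/mol at PBE0-D3(BJ)/def2-SVP and 31.2 kcal/mol at ωB97M-V/def2-TZVP. The blind forecast of 29.0 kcal/mol for the barrier in free energy (low modes after Grimme, 1 M) above the separated molecules at ωB97M-V/def2-TZVP//B3LYP-D3(BJ)/def2-SVP in the gas phase was 2.2 kcal/mol too low.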